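How does the allyl group get from oxygen to sulfur in this molecule, and what does the step cost?

Good question, and the drawing already tells us a lot, so let us read it slowly: `COC(=O)C[S@@:4](=O)[O:5][CH2:1][CH:9]=[CH2:7]>>COC(=O)C[S@:4](=O)([CH2:7][CH:9]=[CH2:1])=[O:5]`. On the left, S4 carries three things: a doubly bonded oxygen, a methylene that leads on to the methyl ester group, and O5. O5 in turn is bonded to C1, the methylene end of the allyl group. From C1 the chain runs on to C9, and C9 is double-bonded to C7, the terminal carbon. On the right, the ester side of sulfur is unchanged, S4 now holds two doubly bonded oxygens, and the allyl group is attached to S4 through C7.

The step drawn here, read from left to right, is a [2,3] rearrangement of an allyl sulfinate to an allyl sulfone.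

Now list what has to change. C7-S4 forms and C1-O5 breaks. C7-C9 drops to a single bond, C9-C1 rises to a double bond, and O5-S4 rises to a double bond. The allyl group thus arrives on sulfur through the end opposite to the one that left oxygen. The atoms S4, O5, C1, C9 and C7 make up a ring of five atoms at the transition state.

Two conventions come next. For the energies, unless something else is named, an energy here is an electronic energy at B3LYP-D3(BJ)/def2-SVP in the gas phase, and a barrier is counted from the minimum at the reactant end of the path. As for the bonds, the bond orders are of Wiberg's kind, in the IAO basis and the charges are IAO charges.

Fix your eyes on C7-S4 and C1-O5 as we go. For this pair, at 24% of the stretch of the path in which the bonds change the electronic energy at B3LYP-D3(BJ)/def2-SVP in the gas phase is 31.6 kcal/mol above the minimum at the reactant end of the path, with C7-S4 at 2.63 Å (bond order 0.12), C1-O5 at 1.90 Å (0.54).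

Where does the transition state lie? The transition state lies at 35% of the stretch of the path in which the bonds change.

How high does it stand? The calculation gives a 33.4 kcal/mol barrier in electronic energy above the minimum at the reactant end of the path at B3LYP-D3(BJ)/def2-SVP in the gas phase. Alongside it stands a 34.9 kcal/mol barrier in electronic energy above the minimum at the reactant end of the path at ωB97M-V/def2-TZVP//B3LYP-D3(BJ)/def2-SVP in the gas phase.

How far have the two bonds gone there, by their orders? The two forming and breaking bonds have made 45% of their change in bond order at the transition state, on average: by that measure (under 40% early, over 60% late) it is central; where it lies on the way, in per cent of the stretch, is another measure.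

Which of the two is the more advanced one there? At the transition state, C1-O5 is further along than C7-S4.

And do C7-S4 and C1-O5 change together or one after the other? Along the path C7-S4 lags behind C1-O5. In figures, C1-O5 reaches half of its change at 28% of the stretch of the path in which the bonds change, and C7-S4 reaches half of its change at 57% of that stretch. The path runs in one stage.

Then look once more at C7-S4 and C1-O5: at 97% of the stretch of the path in which the bonds change the electronic energy at B3LYP-D3(BJ)/def2-SVP in the gas phase is 11.4 kcal/mol above the minimum at the reactant end of the path, with C7-S4 at 1.98 Å (bond order 0.66), C1-O5 at 2.67 Å (0.03). The point at 97% of that stretch is not the path's end: its energy stands 8.3 kcal/mol above the minimum at the product end of the path. The step has a reaction energy of 3.1 kcal/mol in electronic energy between the minima at the two ends of the path at B3LYP-D3(BJ)/def2-SVP in the gas phase. Oxidised sulfur needs a larger basis than def2-SVP. On the same geometries the more reliable ωB97M-V/def2-TZVP gives this step a reaction energy of -9.9 kcal/mol. In electronic energy the step is therefore downhill, not uphill.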